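Which groups sit on the reacting atoms? The drawing settles that: `Clc1ccccc1[C:6]#[N+:3][O-:7].C1CC1[C:4]#[CH:2]>>Clc1ccccc1-[c:6]1[n:3][o:7][c:4](C2CC2)[cH:2]1`. C6 carries the ortho-chlorophenyl ring and is triple-bonded to N3, which bears O7. N3 has the formal positive charge and O7 the negative one. C4 carries the cyclopropyl ring, C2 carries a hydrogen, and a triple bond joins C4 and C2.

The step drawn here, read from left to right, is a 1,3-dipolar cycloaddition of a nitrile oxide to an alkyne.

What must change? Two bonds form, C6-C2 and O7-C4, and the product holds a five-membered ring of C6, N3, O7, C4 and C2.

What could be reasoned from the structures alone? The forecaster reasoned that conjugation with the aryl ring would stabilise the dipole and nudge the barrier slightly upward. It judged that the cyclopropyl group would leave the approach of oxygen at C4 unhindered. It argued that terminal alkynes are less reactive than activated alkenes, and that the step should not be especially fast. The forecaster reasoned that exchanging two pi bonds for two sigma bonds and a new aromatic ring should release energy.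

But which energy is meant by the barrier? That has to be fixed first. The setting, unless another is named: electronic energy, ωB97M-V/def2-TZVP//B3LYP-D3(BJ)/def2-SVP, the gas phase, with a barrier measured from the separated molecules.

On that footing the calculation arrives at a barrier of 15.1 kcal/mol in electronic energy above the separated molecules at ωB97M-V/def2-TZVP//B3LYP-D3(BJ)/def2-SVP in the gas phase. The blind forecast of 15.0 kcal/mol for the barrier in electronic energy above the separated molecules at ωB97M-V/def2-TZVP//B3LYP-D3(BJ)/def2-SVP in the gas phase was 0.1 kcal/mol too low, which counts as a hit.

Is a bare electronic energy enough? Zero-point energy is the vibrational energy that a molecule keeps even at absolute zero. Including it yields a barrier of 15.4 kcal/mol in electronic energy with zero-point energy above the separated molecules at ωB97M-V/def2-TZVP//B3LYP-D3(BJ)/def2-SVP in the gas phase. Enthalpy brings a barrier of 15.2 kcal/mol in enthalpy above the separated molecules at ωB97M-V/def2-TZVP//B3LYP-D3(BJ)/def2-SVP in the gas phase.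

The harmonic treatment yields a barrier of 27.2 kcal/mol in free energy (harmonic, 1 atm) above the separated molecules at ωB97M-V/def2-TZVP//B3LYP-D3(BJ)/def2-SVP in the gas phase. A separate treatment of the low modes yields a barrier of 28.5 kcal/mol in free energy (low modes after Grimme, 1 atm) above the separated molecules at ωB97M-V/def2-TZVP//B3LYP-D3(BJ)/def2-SVP in the gas phase. And the standard state? The harmonic value becomes a barrier of 25.3 kcal/mol in free energy (harmonic, 1 M) above the separated molecules at ωB97M-V/def2-TZVP//B3LYP-D3(BJ)/def2-SVP in the gas phase. The low-mode value becomes a barrier of 26.6 kcal/mol in free energy (low modes after Grimme, 1 M) above the separated molecules at ωB97M-V/def2-TZVP//B3LYP-D3(BJ)/def2-SVP in the gas phase.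

What happens when the method is exchanged while the geometries stay put? One set of structures, the saddle point and the minima on both sides as optimised at B3LYP-D3(BJ)/def2-SVP, gives a barrier in electronic energy above the separated molecules in the gas phase of 10.9 kcal/mol at B3LYP-D3(BJ)/def2-SVP, 13.2 kcal/mol at B3LYP-D3(BJ)/def2-TZVP, 14.4 kcal/mol at M06-2X/6-31G(d), 17.3 kcal/mol at ωB97X-D/def2-TZVP and 15.1 kcal/mol at ωB97M-V/def2-TZVP. Each shift needs its reference point, and that is the level of the geometry. In electronic energy in the gas phase, the change from B3LYP-D3(BJ)/def2-SVP to B3LYP-D3(BJ)/def2-TZVP//B3LYP-D3(BJ)/def2-SVP raises the barrier, counted from the separated molecules, by 2.3 kcal/mol. In electronic energy in the gas phase, the change from B3LYP-D3(BJ)/def2-SVP to M06-2X/6-31G(d)//B3LYP-D3(BJ)/def2-SVP raises the barrier, counted from the separated molecules, by 3.5 kcal/mol. In electronic energy in the gas phase, the change from B3LYP-D3(BJ)/def2-SVP to ωB97X-D/def2-TZVP//B3LYP-D3(BJ)/def2-SVP raises the barrier, counted from the separated molecules, by 6.4 kcal/mol.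

Does a surrounding medium matter? At B3LYP-D3(BJ)/def2-SVP, in electronic energy, a conductor-like polarizable continuum model of acetonitrile in place of the gas phase raises the barrier, counted from the separated molecules, by 1.6 kcal/mol. At B3LYP-D3(BJ)/def2-SVP, in electronic energy, the SMD (solvation model based on density) continuum model of acetonitrile in place of the gas phase raises the barrier, counted from the separated molecules, by 1.5 kcal/mol. At B3LYP-D3(BJ)/def2-SVP, in electronic energy, a conductor-like polarizable continuum model of toluene in place of the gas phase moves the barrier, counted from the separated molecules, by 0.9 kcal/mol: the two values count as about the same. At B3LYP-D3(BJ)/def2-SVP, in electronic energy, the SMD (solvation model based on density) continuum model of toluene in place of the gas phase raises the barrier, counted from the separated molecules, by 1.4 kcal/mol.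

Where does the step lead? The path ends on a reaction energy that comes to -76.7 kcal/mol in electronic energy between the minima at the two ends of the path at ωB97M-V/def2-TZVP//B3LYP-D3(BJ)/def2-SVP in the gas phase. The geometry's level yields a reaction energy that comes to -70.6 kcal/mol in electronic energy between the minima at the two ends of the path at B3LYP-D3(BJ)/def2-SVP in the gas phase. The separate molecules yield a reaction energy that comes to -85.6 kcal/mol in electronic energy between the separate, relaxed molecules of the two sides at ωB97M-V/def2-TZVP//B3LYP-D3(BJ)/def2-SVP in the gas phase. The blind forecast of -70.0 kcal/mol for the reaction energy in electronic energy between the separate, relaxed molecules of the two sides at ωB97M-V/def2-TZVP//B3LYP-D3(BJ)/def2-SVP in the gas phase was 15.6 kcal/mol too high.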